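The step `C[C:3](N)([CH2:2][OH:7])[CH2:6]O>>C[C:3](N)([OH:7])[CH2:2][CH2:6]O` starts from an open-chain amino diol whose carbon C3 carries a methyl group, an amino group and two methylene carbons, C2 and C6, each bearing a hydroxyl group. A class here gathers steps in which the same bonds change; in this step a carbon-carbon bond forms, a carbon-oxygen bond forms, a carbon-carbon bond breaks and a carbon-oxygen bond breaks; its fellow members are steps that start from one molecule, from two public data sets, recomputed here. Membership goes by the changing bonds and by which of them share an atom, not by what else the molecule bears; the largest member has 10 non-hydrogen atoms. The reactant holds its two oxygen atoms on different carbons, neither of them C3. O7 is the hydroxyl oxygen on C2; the other hydroxyl oxygen stands on C6 and carries no label. The two methylene carbons are equivalent as drawn, and only the labels tell the arms apart. C2 and C6 are each bonded to C3 and not to one another, and O7 is bonded to C2 and not to C3. Four bonds change, in two exchanges. The C3-C6 bond breaks and the C2-C6 bond forms, which places C6 on C2 in place of C3. The C2-O7 bond breaks and the C3-O7 bond forms, which places the hydroxyl group of O7 on C3 in place of C2. At the saddle point the reacting atoms C2, C3, C6 and O7 form a ring of four atoms. The new bonds of the product give an unbranched chain of four carbons: C3 now bears the methyl group, the amino group, O7 and C2, so nitrogen and oxygen share one carbon, and C2 bears two carbons and no oxygen. In this class one molecule passes through the saddle point; its barriers here are measured from the minimum at the reactant end of the path, at B3LYP-D3(BJ)/def2-SVP, on that level's own geometries and harmonic frequencies, the gas ideal at 1 atm, 298.15 K. Zero-point energy, thermal enthalpy and entropy all change on the way up; the first two changes, and minus the temperature times the third, make the electronic barrier a free energy of activation. The electronic barrier of this step, 94.0 kcal/mol, becomes 88.3 kcal/mol in free energy: the correction amounts to -5.7 kcal/mol. By itself the entropy term is -1.5 kcal/mol: on one molecule's way to the saddle point, translation and nearly all rotation stay as they were. 92 steps counted for the class: a median correction of -4.9 kcal/mol, four in five between -6.5 kcal/mol and -2.4 kcal/mol; this step's correction lies inside that range. With 4.9 kcal/mol taken off, the electronic barrier met the barrier in free energy within 2.5 kcal/mol in at least four of five counted steps; the same serves for a further step of the class. Tried on this step: 94.0 kcal/mol with 4.9 kcal/mol taken off comes to 89.1 kcal/mol; the calculation gives 88.3 kcal/mol: 0.8 kcal/mol off, inside the margin.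

How often such an estimate holds was counted on some computed cases of the class; for further cases it may hold less often.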